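`O=[S@:4]1[CH2:7][C:6](c2ccc(F)cc2)=[CH:5][CH2:2][O:3]1`

Two bonds have to break in this step, C7-S4 and C2-O3, and four others change their order, all between the atoms labelled in the reaction as drawn: `O=[S@:4]1[CH2:7][C:6](c2ccc(F)cc2)=[CH:5][CH2:2][O:3]1>>O=[S:4]=[O:3].Fc1ccc([C:6](=[CH2:7])[CH:5]=[CH2:2])cc1`.

As drawn, from left to right, this step is a retro-hetero-Diels-Alder loss of sulfur dioxide from a sultine to a diene.

The sultine is a six-membered ring of S4, O3, C2, C5, C6 and C7, closed through the two ring bonds at sulfur, O3-S4 and C7-S4. S4 is a stereocentre as drawn and carries, beside these ring bonds, one doubly bonded oxygen outside the ring, which stands in none of the listed changes. O3 joins S4 to C2, a methylene carbon. C2 is bonded to C5, which bears one hydrogen and is doubly bonded to C6. C6 carries the aryl substituent, a phenyl ring with fluorine para to the point of attachment, and is also bonded to C7, a second methylene carbon attached to S4. The aryl ring stays the same on both sides of the reaction, and every hydrogen stays on the carbon that bears it as drawn.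

At sulfur, C7-S4 breaks and O3-S4 rises to a double bond. Along the carbon chain, C2-O3 breaks, C7-C6 rises to a double bond, C5-C2 rises to a double bond, and C6-C5 drops to a single bond. The ring is opened at two places, and two molecules leave the step. New in the sulfur dioxide is that S4 bears two doubly bonded oxygens and no carbon. New in the diene are its two doubly bonded methylene ends, C2 and C7, with the aryl substituent on C6.

The geometries come from B3LYP-D3(BJ)/def2-SVP; the barriers, electronic energies in the gas phase, count from the reactant at its lowest located minimum. This step's numbers are for its exo transition state, which lies above the endo one. This step's barrier is 20.8 kcal/mol at B3LYP-D3(BJ)/def2-SVP and 15.6 kcal/mol at B3LYP-D3(BJ)/def2-TZVP: it moves by -5.2 kcal/mol. The class's own record, 105 steps computed alike: a median move of -4.7 kcal/mol, eight of ten from -5.3 kcal/mol to -3.3 kcal/mol: this step lies inside that span. In eight of ten or more of these steps the class's median, added to the barrier at B3LYP-D3(BJ)/def2-SVP, gave the barrier at B3LYP-D3(BJ)/def2-TZVP to within 1.4 kcal/mol: on a next step of the class computed alike allow for that much. On this step itself 20.8 kcal/mol with the median added gives 16.1 kcal/mol, 0.5 kcal/mol from the 15.6 kcal/mol at B3LYP-D3(BJ)/def2-TZVP: within that allowance; without the median added the miss is 5.2 kcal/mol; this step is itself among the 105 steps counted.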